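Here are the bonds to deal with in `CCC[C:3]1=[CH:7][C@@H:9](C)[O:1][C:4](=O)[CH2:2]1>>CCC[C:3](/[CH:7]=[CH:9]/C)=[CH2:2].O=[C:4]=[O:1]`: C2-C4 and C9-O1 have to break, C2-C3, C7-C9 and O1-C4 have to become double bonds, and C3-C7 has to become a single bond. As drawn, from left to right, this step is a retro-hetero-Diels-Alder loss of carbon dioxide from a 3,6-dihydro-2-pyranone to a diene.

Start with the reactant, `CCC[C:3]1=[CH:7][C@@H:9](C)[O:1][C:4](=O)[CH2:2]1`. Its ring has six atoms: C3, C7, C9, O1, C4 and C2, in that order around the ring. C3 and C7 share the one carbon-carbon double bond of the ring. C4 is the carbonyl carbon of the ester group, with its carbonyl oxygen outside the ring, and O1 is the ester oxygen inside it. C2 is a methylene carbon, set between C4 and C3. C3 bears a straight propyl group, and C7 bears a single hydrogen. C9 bears a methyl group and a hydrogen, and it is the one stereocentre of the reactant.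

Now the changes, as drawn. One molecule goes in and two come out. C2-C4 breaks, which cuts the ester group away from the methylene carbon. C9-O1 breaks on the other side of the ring, which cuts the ester group away from the carbon with the methyl group. C4, O1 and the carbonyl oxygen leave as `O=[C:4]=[O:1]`, and O1-C4 rises to a double bond. C4 ends up bonded to those two oxygens alone.

In the carbon chain that stays, C2-C3 rises to a double bond, C7-C9 rises to a double bond, and C3-C7 drops to a single bond. The product is the diene `[CH2:2]=[C:3](/[CH:7]=[CH:9]/C)CCC`, an open chain, and its C7-C9 double bond is drawn trans. The hydrogens stay where they were: C2 keeps its two as a methylene end, C7 keeps its one, and C9 keeps its one beside the methyl group. The four carbons C2, C3, C7 and C9 make up the diene, with the propyl group on an inner carbon, C3, and the methyl group on an outer carbon, C9.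

A bond's progress is the share made of its change in Wiberg bond order from end to end of the path; the energies, electronic, in the gas phase, at B3LYP-D3(BJ)/def2-SVP, count from the minimum at the reactant end of the path. 32.5 kcal/mol up to the saddle point, +1.2 kcal/mol from end to end of the path. The saddle point in numbers: C2-C4 1.72 Å (bond order 0.67) and C9-O1 2.25 Å (bond order 0.24). At the saddle point the two breaking bonds have come 52% of their way on the mean; its class, 409 steps computed alike, has a median of 53%, with eight of ten from 50% to 56%: this step lies inside that span. These steps split at their median reaction energy, -0.4 kcal/mol: the half with the lower reaction energies has its saddle points at a median of 53%, the other half at 54%: within a point of each other: in this class the two halves do not part; this step is of the half with the higher reaction energies. Three classes computed alike, in the order of their median reaction energies, each with that median and with the median of how far the bonds have come at its saddle points: 123 steps of the kind a 1,3-dipolar cycloaddition of an azomethine ylide to an alkyne: -67.2 kcal/mol, 21%; 66 steps of the kind a transfer of two hydrogens from formic acid to a carbonyl group, drawn as one step: -17.7 kcal/mol, 42%; this step's own class, 409 steps: -0.4 kcal/mol, 53%. Of every 100 steps of this step's class 0 have the bond in C2-C4's place further along at the saddle point, 100 the one in C9-O1's place, and in 0 the two are level or no call can be made; in this step C9-O1 is the further along. On a next step of this step's class allow for 3 points to either side of the class's median: eight of ten or more of its steps lie within that.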